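`C[c:10]1[n:2][n:3][cH:7][n:6][n:4]1.C[C:5](C)=[CH2:9]>>C[C@:10]12[N:2]=[N:3][C@H:7]([N:6]=[N:4]1)[CH2:9][C:5]2(C)C`

`C[c:10]1[n:2][n:3][cH:7][n:6][n:4]1.C[C:5](CO)=[CH2:9]>>C[C@@:10]12[N:2]=[N:3][C@@H:7]([N:6]=[N:4]1)[CH2:9][C@@:5]2(C)CO`

The two reactions shown share their class: either one, taken from left to right as drawn, is a Diels-Alder reaction of an azine with an alkene or allene.

The left-hand side of both the methyl member and the hydroxymethyl member holds the same six-membered ring of four nitrogen atoms and two carbon atoms, running C10, N2, N3, C7, N6, N4; C10 bears a methyl group and C7 a hydrogen atom. Beside this ring stands an alkene in which the terminal methylene carbon C9 is double-bonded to C5. The right-hand side of each member is one bicyclic molecule, with C10 and C7 as bridgeheads linked by three two-atom bridges: N2-N3, N4-N6 and C5-C9. The new bonds are C10-C5 and C7-C9. C5-C9 drops to a single bond, N2-N3 and N4-N6 each rise to a double bond, and C10-N2, C10-N4, N3-C7 and N6-C7 each drop to a single bond. No pair of atoms bonded on the left-hand side is left unbonded on the right-hand side. The changed group stands on C5, an atom whose bonds change: the methyl member carries two methyl groups there, the hydroxymethyl member one methyl group and one hydroxymethyl group. On both sides the hydroxymethyl group is attached directly to C5, and its oxygen atom lies two bonds from C5.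

A reaction energy is, for both members, the difference between the separate, relaxed molecules of the two sides, left-hand side subtracted from right-hand side; only the medium changes; the reaction energies stay electronic and at B3LYP-D3(BJ)/def2-SVP; the four numbers rest on the structures optimised in the gas phase; reaction energies are ranked with their signs, the more negative being the lower, and not ranked at 1.0 kcal/mol or less apart.

The methyl member has a reaction energy of -19.8 kcal/mol in the gas phase, the hydroxymethyl member one of -23.1 kcal/mol; the difference comes to 3.3 kcal/mol, and the lower value belongs to the hydroxymethyl member.

For the reaction energy in a conductor-like polarizable continuum model of toluene the calculation returns -19.4 kcal/mol for the methyl member and -21.7 kcal/mol for the hydroxymethyl member: the hydroxymethyl member is lower in reaction energy by 2.3 kcal/mol.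

Subtracting the methyl member's reaction energy from the hydroxymethyl member's gives the energy of a formal exchange: the hydroxymethyl member's reaction forwards, the methyl member's backwards.

On going from the gas phase to the conductor-like model of toluene the reaction energy of the methyl member shifts by +0.4 kcal/mol, the one of the hydroxymethyl member by +1.4 kcal/mol: the difference goes from -3.3 kcal/mol to -2.3 kcal/mol, a change of 1.0 kcal/mol.

For 319 counted pairs from 277 reactions of the class, the median shift of a reaction energy is 0.9 kcal/mol in size, the median change of a difference 0.4 kcal/mol; eight in ten differences change by 0.7 kcal/mol or less; of 233 pairs with a lower member in the gas phase, that member is still the lower in the conductor-like model of toluene in 217, the other one in none, and the call is too close in 16; this pair is one of the pairs counted for the class.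

In the case of one more pair from this class, the difference in the gas phase serves as the estimate in the conductor-like model of toluene, to within 0.7 kcal/mol eight times out of ten; the ranking is kept in 217 of 233 ranked pairs; one reaction energy alone shifts by 0.9 kcal/mol in the median, at least double the 0.4 kcal/mol of a difference; the counts compare one setting with the other and give no verdict on the continuum model.

Held against that rule, this pair's difference changes by 1.0 kcal/mol, outside the rule's 0.7 kcal/mol; and the hydroxymethyl member keeps the lower reaction energy from the gas phase to the conductor-like model of toluene.

How often such an estimate holds was counted on some computed cases of the class; for further cases it may hold less often.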